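`O=[N+]([O-])c1ccc([C:5]#[N+:9][O-:2])cc1.C[C:4]#[C:8]Br`

Two bonds have to form here, C5-C4 and O2-C8, and nothing is drawn as breaking: `O=[N+]([O-])c1ccc([C:5]#[N+:9][O-:2])cc1.C[C:4]#[C:8]Br>>C[c:4]1[c:5](-c2ccc([N+](=O)[O-])cc2)[n:9][o:2][c:8]1Br`. The step drawn here, read from left to right, is a 1,3-dipolar cycloaddition of a nitrile oxide to an alkyne.

Reading the left side: in `O=[N+]([O-])c1ccc([C:5]#[N+:9][O-:2])cc1` the chain runs C5, N9, O2, with a triple bond from C5 to N9 and a single bond from N9 to O2. N9 carries the formal plus charge and O2 the formal minus charge. C5 also holds the benzene ring, and the nitro group stands on the ring position opposite C5. In `C[C:4]#[C:8]Br` C4 and C8 share the triple bond; C4 carries the methyl group and C8 carries the bromine. So each end of the chain takes one alkyne carbon: C5 pairs with C4, and O2 pairs with C8.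

On the right, `C[c:4]1[c:5](-c2ccc([N+](=O)[O-])cc2)[n:9][o:2][c:8]1Br` has a five-membered ring: C5 is bonded to C4 and N9, O2 to N9 and C8, and C4 to C8. The methyl group stays on C4, the bromine on C8, the benzene ring on C5. The formal charges on N9 and O2 are gone from the drawing. The path itself comes next, with the atoms C5, C4, O2 and C8 to watch.

Note to self before any numbers: the setting, unless another is named: electronic energy, B3LYP-D3(BJ)/def2-SVP, the gas phase, with a barrier measured from the complex of the two partners. Also, the bond orders are of Wiberg's kind, in the IAO basis and the charges are IAO charges.

Now the atom pairs C5-C4 and O2-C8: once 2% of the stretch of the path in which the bonds change lies behind, the electronic energy at B3LYP-D3(BJ)/def2-SVP in the gas phase has come to 17.9 kcal/mol above the complex of the two partners; C5-C4 measures 2.55 Å (bond order 0.07), O2-C8 measures 2.52 Å (0.06).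

Where does the transition state lie? The transition state is reached at 24% of the stretch of the path in which the bonds change.

At the transition state, how far have C5-C4 and O2-C8 got? At the transition state the two forming bonds stand, on average, at 19% of their change in bond order; under 40% counts as early and over 60% as late, so it is early; the per cent of the stretch measures something else, the place on the way.

How high is that saddle point? The calculation gives a 22.7 kcal/mol barrier at B3LYP-D3(BJ)/def2-SVP in the gas phase, in electronic energy, above the complex of the two partners. Beside it stands a 23.9 kcal/mol barrier at ωB97M-V/def2-TZVP//B3LYP-D3(BJ)/def2-SVP in the gas phase, in electronic energy, above the complex of the two partners.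

Along the path the bonds change in one stage.

Back to C5-C4 and O2-C8: once 99% of the stretch of the path in which the bonds change lies behind, the electronic energy at B3LYP-D3(BJ)/def2-SVP in the gas phase has come to 54.8 kcal/mol below the complex of the two partners; C5-C4 measures 1.50 Å (bond order 1.15), O2-C8 measures 1.45 Å (1.04).

From the point at 99% of that stretch the energy has 18.1 kcal/mol yet to fall to the minimum at the product end of the path. The step as drawn comes with a reaction energy of -72.9 kcal/mol at B3LYP-D3(BJ)/def2-SVP in the gas phase, in electronic energy, between the minima at the two ends of the path.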